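Which of the numbers I keep seeing for this step is "the barrier"?

Start with the groups in the step as drawn, `C[C:10](C)=[CH:2]Br.Clc1ccc([C:9](=[O:7])[O:8][OH:4])cc1>>C[C:10]1(C)[C@H:2](Br)[O:4]1.Clc1ccc([C:9]([OH:7])=[O:8])cc1`. C2 carries bromine and one hydrogen, C10 carries two methyl groups, and these two carbons share a double bond. In the other reactant, O4 carries H4 and is bonded to O8. O8 is bonded to C9, C9 holds O7 by a double bond, and C9 is also attached to a ring bearing chlorine.

As drawn, from left to right, this step is an epoxidation of an alkene by a peracid (the Prilezhaev reaction).

Reading across the arrow, C10-O4 forms and C2-O4 forms, so a ring closes on O4. O4-O8 breaks, O4-H4 breaks and H4-O7 forms. C10-C2 drops to a single bond, C9-O7 drops to a single bond, and O8-C9 gains double-bond character.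

So there is one saddle point to ask about. How high does it stand above the starting molecules? How far does that figure move with the kind of energy, and how far with the level?

The level is ωB97M-V/def2-TZVP//B3LYP-D3(BJ)/def2-SVP in the gas phase and the energies are given in electronic energy, unless something else is named; a barrier is counted from the separated molecules. On that footing, the step faces a barrier in electronic energy above the separated molecules at ωB97M-V/def2-TZVP//B3LYP-D3(BJ)/def2-SVP in the gas phase that comes to 22.5 kcal/mol.

Now change only the kind of energy, one term at a time. Zero-point energy comes next, and the step shows a barrier in electronic energy with zero-point energy above the separated molecules at ωB97M-V/def2-TZVP//B3LYP-D3(BJ)/def2-SVP in the gas phase that comes to 22.2 kcal/mol. For enthalpy, the calculation reports a barrier in enthalpy above the separated molecules at ωB97M-V/def2-TZVP//B3LYP-D3(BJ)/def2-SVP in the gas phase that comes to 22.2 kcal/mol.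

The free energy of activation is the difference in Gibbs free energy between the saddle point and its starting point, at a stated temperature and standard state.

The harmonic treatment comes first, and here the step has a barrier in free energy (harmonic, 1 atm) above the separated molecules at ωB97M-V/def2-TZVP//B3LYP-D3(BJ)/def2-SVP in the gas phase that comes to 33.8 kcal/mol. Seen as a shift, going from electronic energy to free energy (harmonic, 1 atm) at B3LYP-D3(BJ)/def2-SVP in the gas phase raises the barrier, counted from the separated molecules, by 11.3 kcal/mol. Treating the low modes separately brings a barrier in free energy (low modes after Grimme, 1 atm) above the separated molecules at ωB97M-V/def2-TZVP//B3LYP-D3(BJ)/def2-SVP in the gas phase that comes to 35.6 kcal/mol.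

The standard state is the remaining choice. With the harmonic treatment, the step now has a barrier in free energy (harmonic, 1 M) above the separated molecules at ωB97M-V/def2-TZVP//B3LYP-D3(BJ)/def2-SVP in the gas phase that comes to 31.9 kcal/mol. Seen as a shift, going from electronic energy to free energy (harmonic, 1 M) at B3LYP-D3(BJ)/def2-SVP in the gas phase raises the barrier, counted from the separated molecules, by 9.4 kcal/mol. With the low modes treated separately, the figure is a barrier in free energy (low modes after Grimme, 1 M) above the separated molecules at ωB97M-V/def2-TZVP//B3LYP-D3(BJ)/def2-SVP in the gas phase that comes to 33.7 kcal/mol.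

Next, return to electronic energy, keep the geometries and change the level. The barrier in electronic energy above the separated molecules in the gas phase, always with the saddle point and the minima on both sides as optimised at B3LYP-D3(BJ)/def2-SVP, comes to 11.4 kcal/mol at B3LYP-D3(BJ)/def2-SVP, 13.2 kcal/mol at B3LYP-D3(BJ)/def2-TZVP, 22.9 kcal/mol at ωB97X-D/def2-TZVP and 22.5 kcal/mol at ωB97M-V/def2-TZVP. Taking the levels one at a time, set against B3LYP-D3(BJ)/def2-SVP, B3LYP-D3(BJ)/def2-TZVP//B3LYP-D3(BJ)/def2-SVP raises the barrier, counted from the separated molecules, by 1.8 kcal/mol, both in electronic energy in the gas phase. For the next one, set against B3LYP-D3(BJ)/def2-SVP, ωB97X-D/def2-TZVP//B3LYP-D3(BJ)/def2-SVP raises the barrier, counted from the separated molecules, by 11.5 kcal/mol, both in electronic energy in the gas phase.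

Where does the step lead?

The step shows a -57.2 kcal/mol reaction energy in electronic energy between the minima at the two ends of the path at B3LYP-D3(BJ)/def2-SVP in the gas phase.

It also shows a -57.5 kcal/mol reaction energy in electronic energy between the minima at the two ends of the path at ωB97M-V/def2-TZVP//B3LYP-D3(BJ)/def2-SVP in the gas phase.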